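`Fc1ccccc1[C@@H:6]1[CH:5]=[CH:3][O:2]1>>Fc1ccccc1/[CH:6]=[CH:5]/[CH:3]=[O:2]` and `C[Si](C)(C)[C@H:6]1[CH:5]=[CH:3][O:2]1>>C[Si](C)(C)/[CH:6]=[CH:5]/[CH:3]=[O:2]`.

One class holds both reactions shown: taken from left to right as drawn, either one is a four-electron ring opening of a 2H-oxete.

Shared by both reactions: a four-membered ring on the left-hand side, three carbons and one oxygen, with one ring double bond and one substituent. The ring atoms are O2, C3, C5 and C6; O2-C6 closes the ring, and the double bond is C3-C5. On the right-hand side each member is an open chain, an aldehyde with C3 as its carbonyl carbon, and the chain reads O2, C3, C5, C6. The change is the same in both, left to right: O2-C6 breaks, and the ring is gone. C3-C5 drops to a single bond. C5-C6 rises to a double bond, drawn trans. O2-C3 rises to a double bond. The one group that differs is the group on C6. In the 2-fluorophenyl member it is a benzene ring attached through one carbon, with fluorine on the neighbouring ring carbon; in the trimethylsilyl member it is a silicon bearing three methyl groups. On the left that group sits on an atom whose bonds change, the ring carbon that holds O2 and C5. On the right it sits on C6 at the end of the chain, three bonds from O2.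

A reaction energy is, for both members, the difference between the reactant and the product, each at its lowest located minimum, left-hand side subtracted from right-hand side; lower means more negative or less positive, and a lower member is named only where the two differ by more than 1.0 kcal/mol; neither the kind of energy nor the medium changes: each number is an electronic reaction energy in the gas phase; the structures of reactants and products were optimised once, at B3LYP-D3(BJ)/def2-SVP, and both levels use them. For the reaction energy at M06-2X/def2-TZVP the calculation returns -28.8 kcal/mol for the 2-fluorophenyl member and -27.1 kcal/mol for the trimethylsilyl member; the difference comes to 1.7 kcal/mol, and the lower value belongs to the 2-fluorophenyl member. The reaction energies at ωB97M-V/def2-TZVP are -28.3 kcal/mol (the 2-fluorophenyl member) and -27.5 kcal/mol (the trimethylsilyl member): too close to call, the difference being 0.8 kcal/mol. The trimethylsilyl member's reaction energy less the 2-fluorophenyl member's equals the energy of an exchange on paper, in which the trimethylsilyl member's reaction runs forwards and the 2-fluorophenyl member's backwards. As the level changes, the 2-fluorophenyl member's reaction energy shifts by +0.5 kcal/mol, the trimethylsilyl member's by -0.4 kcal/mol: the difference goes from +1.7 kcal/mol to +0.8 kcal/mol, a change of 0.9 kcal/mol. In this class, where 368 pairs of 264 reactions are counted, a pair's difference changes by a median of 0.4 kcal/mol, against 0.3 kcal/mol for a reaction energy alone, both as sizes; in eight pairs out of ten the change is 0.8 kcal/mol or less; 296 pairs can be ranked at M06-2X/def2-TZVP, and at ωB97M-V/def2-TZVP the ranking is unchanged in 280, reversed in none and lost, as too close, in 16; this pair is part of that count. For one more pair from the class, no correction is applied: the difference at M06-2X/def2-TZVP is taken over at ωB97M-V/def2-TZVP, and eight times out of ten that misses by 0.8 kcal/mol or less; in 280 of the 296 ranked pairs the lower member stays the same; here the difference is no steadier than a single reaction energy, whose median shift is 0.3 kcal/mol against 0.4 kcal/mol; what is measured is the change of level, not the error of either level. For this pair the rule is off by 0.9 kcal/mol, a miss outside the 0.8 kcal/mol that covers eight pairs in ten; and a ranking is possible at M06-2X/def2-TZVP (the 2-fluorophenyl member lower) but not at ωB97M-V/def2-TZVP.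

How often such an estimate holds was counted on some computed cases of the class; for further cases it may hold less often.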